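`CC(C)(C)OC[C:5]#[CH:8].C[S:6][OH:1]>>CC(C)(C)OC/[CH:5]=[CH:8]/[S@:6](C)=[O:1]`

`CCOC[C:5]#[CH:8].C[S:6][OH:1]>>CCOC/[CH:5]=[CH:8]/[S@:6](C)=[O:1]`

The two reactions shown share their class: either one, taken from left to right as drawn, is a syn addition of a sulfenic acid to an alkyne over five centres, giving the vinyl sulfoxide.

Both reactions have the same sulfenic acid on the left-hand side: S6 carries a methyl group and is bonded to O1, and O1 holds H1. Beside it stands a terminal alkyne with its triple bond between C5 and C8; C8 is the end carbon, and C5 is joined to a methylene carbon. In the tert-butoxy member this methylene carbon carries a tert-butoxy group, and in the ethoxy member it carries an ethoxy group. The right-hand side of each reaction is one molecule, a vinyl sulfoxide. In both reactions, C5-H1 forms, C8-S6 forms and O1-H1 breaks. C5-C8 is a triple bond on the left-hand side and a double bond on the right-hand side, and the sulfur-oxygen bond is drawn single on the left-hand side and double on the right-hand side. The one group that is changed is the tert-butoxy group of the one member against the ethoxy group of the other. On both sides its oxygen is bonded to the methylene carbon, and that carbon is bonded to C5. The group therefore stands on no atom whose bonds change and next to none, with the methylene carbon between its oxygen and C5.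

Neither the level nor the medium changes: each number is a reaction energy at B3LYP-D3(BJ)/def2-SVP in the gas phase; the same structures, optimised at B3LYP-D3(BJ)/def2-SVP, are used for both kinds of energy, and the harmonic frequencies come from that level; both reaction energies are defined alike: the difference between the separate, relaxed molecules of the two sides, with the left-hand side subtracted; lower means further towards the negative; at 1.0 kcal/mol or less apart, two reaction energies are too close to call; in the free energies the temperature is 298.15 K and each molecule is an ideal gas at 1 atm; two molecules end as one in both reactions: translation and rotation are given up for vibration, a loss of entropy that the free energy counts and the electronic energy does not.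

Taken in electronic energy, the reaction energy is -29.0 kcal/mol in the tert-butoxy member's case and -27.7 kcal/mol in the ethoxy member's; the difference comes to 1.3 kcal/mol, and the lower value belongs to the tert-butoxy member.

In free energy the reaction energy of the tert-butoxy member is -14.3 kcal/mol and that of the ethoxy member -12.6 kcal/mol; the two differ by 1.7 kcal/mol, with the tert-butoxy member the lower.

The difference, the ethoxy member's reaction energy less the tert-butoxy member's, is what a formal exchange would cost or give: the ethoxy member's reaction forwards together with the tert-butoxy member's backwards.

On going from electronic energy to free energy the reaction energy of the tert-butoxy member shifts by +14.7 kcal/mol, the one of the ethoxy member by +15.1 kcal/mol; with its sign, the difference is +1.3 kcal/mol before and +1.7 kcal/mol after the change, 0.4 kcal/mol apart.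

From 200 reactions of this class 279 pairs were formed and counted: a pair's difference changes by a median of 0.4 kcal/mol, against 14.5 kcal/mol for a reaction energy alone, both as sizes; in eight pairs out of ten the change is 0.7 kcal/mol or less; for the 191 pairs that can be ranked in electronic energy, the ranking in free energy is the same in 178, reversed in none and too close to call in 13; the pairs counted for the class include this pair.

If a further pair from the class is to be judged, no correction is applied: the difference in electronic energy is taken over in free energy, and eight times out of ten that misses by 0.7 kcal/mol or less; of the 191 ranked pairs the ranking survives in 178; one reaction energy alone shifts by 14.5 kcal/mol in the median, at least double the 0.4 kcal/mol of a difference; what is measured is the change of the kind of energy, not the error of the harmonic treatment.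

Carried over unchanged, this pair's difference would be off by 0.4 kcal/mol, within the 0.7 kcal/mol allowed; in electronic energy as in free energy, the lower reaction energy belongs to the tert-butoxy member.

How often such an estimate holds was counted on some computed cases of the class; for further cases it may hold less often.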